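`O=[C:2]=[CH:8]Cl.COc1ccccc1[CH:7]=[O:4]`

Chlorine sits on C8 of the ketene `O=[C:2]=[CH:8]Cl`, and a benzene ring sits on C7 of the aldehyde `COc1ccccc1[CH:7]=[O:4]`, with a methoxy group on the ring carbon next to the one that bears C7. The whole step reads `O=[C:2]=[CH:8]Cl.COc1ccccc1[CH:7]=[O:4]>>COc1ccccc1[C@@H:7]1[C@@H:8](Cl)[C:2](=O)[O:4]1`. As drawn, from left to right, this step is a [2+2] cycloaddition of a ketene with a carbonyl compound to a beta-lactone. In the ketene, C8 bears its chlorine atom and one hydrogen and is doubly bonded to C2. C2 is the central carbon of the cumulated chain: it carries no hydrogen and has a second double bond, to the terminal oxygen. In the aldehyde, C7 bears the aryl ring and one hydrogen and is doubly bonded to O4. Two bonds form in this step, and each links one molecule to the other. C8-C7 joins the chlorine-bearing carbon of the ketene to the aldehyde carbon, and C2-O4 joins the central carbon of the ketene to the aldehyde oxygen. C8-C2 drops to a single bond, and C7-O4 drops to a single bond. The double bond from C2 to the terminal oxygen is drawn on both sides of the arrow, and the chlorine atom, the methoxy group and the benzene ring keep all their bonds. No atom is lost: the two molecules give one. The product has a new four-membered ring, in which O4 now bears two ring carbons, C2 is the carbonyl carbon of a cyclic ester, and C7 and C8 are stereocentres, each still bearing its one hydrogen. Both barriers are electronic energies in the gas phase, counted from the separated molecules, on geometries from B3LYP-D3(BJ)/def2-SVP. From B3LYP-D3(BJ)/def2-SVP to B3LYP-D3(BJ)/def2-TZVP this step's barrier goes from 6.5 kcal/mol to 8.7 kcal/mol: by +2.2 kcal/mol. Among the 357 steps of its class computed alike the median move is +3.0 kcal/mol; between +2.2 kcal/mol and +4.1 kcal/mol lie eight of ten: this step lies at the lower edge of that span. In eight of ten or more of these steps the class's median, added to the barrier at B3LYP-D3(BJ)/def2-SVP, gave the barrier at B3LYP-D3(BJ)/def2-TZVP to within 1.1 kcal/mol: on a next step of the class computed alike allow for that much. On this step itself 6.5 kcal/mol with the median added gives 9.5 kcal/mol, 0.8 kcal/mol from the 8.7 kcal/mol at B3LYP-D3(BJ)/def2-TZVP: within that allowance.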